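The forecaster could see the drawn structures, the list of bonds that change and the question asked; it could see no length, no bond order and no energy from any calculation. The reactant is `C=C(NCN)C(=O)O`, with labels `C=[C:6]([C:5](=O)O)[NH:7]CN`. C6 is the alkene carbon that bears both the carboxyl carbon C5 and the nitrogen N7, and N7 bears H7 and an aminomethyl group. The products are `C=[C:6]=[N:7]CN` and `O=[CH:5]O`. Comparing the two sides, C5-C6 breaks, N7-H7 breaks and C5-H7 forms, so the carboxyl group leaves with the hydrogen that stood on nitrogen. In the drawn product N7-C6 rises to a double bond. The reacting atoms C5, C6, N7 and H7 make a ring of four atoms at the transition state.

The forecaster reasoned that a ring of this size would give poor overlap for a hydrogen shift. It also reasoned that the carbon-carbon bond to be given up should be a strong one. The forecaster thought that the oxygens of the carboxyl group would help C5 to accept the hydrogen, and that the lone pair on nitrogen would feed the new double bond. With these helps weighed against the costs, the forecaster expected a costly step and guessed its barrier on that reasoning. The forecaster assumed that the products would lie above the reactant in energy. The forecaster concluded that the transition state should therefore be late. It pictured the carbon-carbon bond as largely broken there, and it expected the hydrogen to be closer to carbon than to nitrogen. Both of its guessed distances, for C5-C6 and for N7-H7, should be understood as stretched bonds in that sense.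

The RGD1 data set reports no path followed from this saddle point at a DFT level; it assigned the saddle point to this reaction with a trained classifier. The saddle point and the energies are the set's: electronic energies at B3LYP-D3/TZVP in the gas phase, each side as the set optimised it, each molecule on its own. Ours, at B3LYP-D3(BJ)/def2-SVP on the set's geometries, are the bond orders (Wiberg, IAO basis) and the IAO charges.

Take the carbon-carbon bond to begin with. The optimised saddle point has C5-C6 measuring 2.61 Å at the transition state, together with a C5-C6 bond order of 0.15. For this distance, the forecast of 2.10 Å for C5-C6 is 0.51 Å shorter than the calculated value.

Next comes the bond from nitrogen to hydrogen. The geometry shows N7-H7 measuring 1.07 Å and an N7-H7 bond order of 0.68. The forecast of 1.35 Å for N7-H7 is 0.28 Å longer than the calculated value. Setting the two breaking bonds side by side, the bond order of C5-C6 at the transition state, 0.15, is smaller than that of N7-H7, 0.68.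

The new bond to hydrogen is the third item: the saddle point has C5-H7 measuring 1.87 Å at the transition state and a C5-H7 bond order of 0.15. The forecaster's guess that the hydrogen would be closer to carbon than to nitrogen does not hold. The bond between nitrogen and C6 comes out with an N7-C6 bond order of 1.74.

How far has each bond come, as a share of its whole change? In the bond orders, C5-C6 stands at 84% of its change in bond order, and N7-H7 stands at 24% of its change in bond order. For the forming bond, C5-H7 stands at 16% of its change in bond order. As an overall figure, the three forming and breaking bonds have made 42% of their change in bond order on average. On the look of the saddle point, the blind forecast that the transition state would be late does not hold: this is a central transition state.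

Now the energies. Between the reactant and the two products the data set has a reaction energy that comes to 36.4 kcal/mol. For the back reaction there is a reverse barrier above the separate products that comes to 58.0 kcal/mol. In the forward direction the calculation gives a barrier of 94.4 kcal/mol above the reactant. Regarding that height, the blind forecast of 60.0 kcal/mol for the barrier lies 34.4 kcal/mol under the calculated value.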